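Across `C=[C:8]=[N:2][C:7](=O)[N:6](C)C>>C=[C:8]([N:2]=[C:7]=O)[N:6](C)C`, N6-C8 forms and N6-C7 breaks. In this step a carbon-nitrogen bond forms, a carbon-nitrogen bond breaks, a carbon-nitrogen single bond becomes a double bond and a carbon-nitrogen double bond becomes a single bond; the steps of its class, steps that start from one molecule, taken from a public data set and computed anew, all share this pattern of bonds between the same elements. The class takes in which changing bonds share an atom and leaves out all else in a structure; in size the members go up to 10 non-hydrogen atoms. The reactant is a ketenimine: a methylene end is double-bonded to C8, C8 is double-bonded to N2, and N2 is single-bonded to C7. C7 is the carbonyl carbon of a dimethylamide group, with its oxygen joined by a double bond and N6 joined by a single bond. N6 carries two methyl groups, and N2 carries no hydrogen. C8 has two neighbours, the methylene carbon and N2, and carries no hydrogen. C7 and C8 are both bonded to N2, so N6 passes from one end of a three-atom chain to the other. C8-N2 drops to a single bond and N2-C7 rises to a double bond in the same step. At the saddle point N6, C7, N2 and C8 make up a ring of four atoms. The product is a vinyl isocyanate, whose C7 now bears two double bonds, to N2 and to oxygen, and whose C8 now bears the dimethylamino group beside N2 and the methylene carbon. Counted from the minimum at the reactant end of the path: electronic energies, gas phase, geometries from B3LYP-D3(BJ)/def2-SVP throughout. -1.9 kcal/mol: by so much this step's barrier moves from M06-2X/def2-TZVP, 36.5 kcal/mol, to ωB97M-V/def2-TZVP, 34.6 kcal/mol. Of its class 116 steps are computed alike: for them that move has a median of -1.6 kcal/mol, and eight of ten lie between -2.4 kcal/mol and -0.6 kcal/mol: this step lies inside that span. The barrier at ωB97M-V/def2-TZVP of a next step computed alike is estimated by its barrier at M06-2X/def2-TZVP with the class's median added, give or take 1.0 kcal/mol: in the class itself that held for eight of ten or more of the steps. If nothing is added, this step's barrier at M06-2X/def2-TZVP is 1.9 kcal/mol off the one at ωB97M-V/def2-TZVP; once the median is added the distance is 0.3 kcal/mol (the sum: 34.9 kcal/mol): within the allowance. The 116 steps counted include this step.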